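The forecaster thought at once of a retro-ene fragmentation in which six atoms reorganise as one cyclic unit. The reactant `C=[C:3]([N:9]=[CH2:8])[C:2]1(N)C[CH:1]1C` carries a three-membered ring. Within it C1 bears a methyl group and H1, and C2 bears an amino group and the carbon C3. C3 in turn bears a terminal methylene group and the nitrogen N9, which is doubly bonded to the methylene carbon C8. The products are `C=[C:3]=[N:9][CH3:8]` and `C[C:1]1=[C:2](N)C1`. Setting the drawn structures side by side, C8-H1 forms, C1-H1 breaks and C2-C3 breaks. C2-C1 rises to a double bond inside the small ring, N9-C3 rises to a double bond, and C8-N9 drops to a single bond. The reacting atoms C1, H1, C8, N9, C3 and C2 make up a ring of six at the transition state.

On the barrier, the forecaster reasoned that a carbon-hydrogen bond and a carbon-carbon single bond are both given up while the new bonds would be only partly made at the saddle point. It reasoned further that a double bond inside a three-membered ring should cost energy against the saturated ring, so that the step should be energetically unfavourable. The forecaster judged that the amino and methyl groups on the ring might stabilise the developing double bond somewhat, and that the terminal methylene on C3 might assist the other fragment. In the forecaster's view neither aid would be enough to reverse the balance. The forecaster concluded that a step of this kind should have a late transition state. It therefore expected H1 to be well detached from C1 and closer to C8 than to C1. The barrier was expected to be high.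

The geometry of the saddle point comes next. The calculation gives C8-H1 at 1.26 Å and C1-H1 at 1.48 Å and C2-C3 at 2.22 Å at the transition state. On the two bonds to the hydrogen: C1-H1 at the transition state, 1.48 Å, is longer than C8-H1, 1.26 Å. The electronic description needs a definition: by bond order is meant the Wiberg bond order in the IAO basis, by charge the IAO charge, at B3LYP-D3(BJ)/def2-SVP on the data set's geometries. For the three bonds that form or break, the calculation gives C8-H1 with a bond order of 0.58 at the transition state, C1-H1 with a bond order of 0.34 and C2-C3 with a bond order of 0.31. The three bonds that change their multiplicity appear as C2-C1 with a bond order of 1.33, N9-C3 with a bond order of 1.70 and C8-N9 with a bond order of 1.22. On how far the hydrogen's two bonds have come: C8-H1 has made 62% of its change in bond order, and C1-H1 has made 63% of its change in bond order. On these two: at the transition state, C1-H1 and C8-H1 are about equally far along. For the carbon-carbon bond, C2-C3 has made 69% of its change in bond order at the transition state. As an overall figure, the three forming and breaking bonds have made 64% of their change in bond order on average. The hydrogen itself carries a charge of 0.14 e on H1, and its acceptor carbon carries a charge of -0.23 e on C8.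

The energies require a convention: the level is B3LYP-D3/TZVP in the gas phase and the energies are given in electronic energy, unless something else is named; a barrier is counted from the reactant as the data set optimised it on its own. The saddle point and the energies, at B3LYP-D3/TZVP, come from the RGD1 data set, which assigned the saddle point to this reaction with a trained classifier and reports no path followed from it at a DFT level; ours, on the data set's geometries, are the bond orders and charges, at B3LYP-D3(BJ)/def2-SVP. What is shown, then, is a set of stationary structures and their energies. The calculation gives a barrier of 64.6 kcal/mol in electronic energy at B3LYP-D3/TZVP in the gas phase (above the reactant as the data set optimised it on its own). For the balance between the two sides it gives a reaction energy in electronic energy at B3LYP-D3/TZVP in the gas phase (between the molecules of the two sides, each as the data set optimised it on its own) that comes to 41.3 kcal/mol. For the back reaction it gives a reverse barrier in electronic energy at B3LYP-D3/TZVP in the gas phase (above the separate products, each as the data set optimised it on its own) that comes to 23.4 kcal/mol.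

The verdicts can now be taken item by item. On the forming bond: the blind forecast of 1.28 Å for C8-H1 at the transition state came out 0.02 Å too long, which counts as a hit. On the breaking bond to hydrogen: the forecast of 1.42 Å for C1-H1 came out 0.06 Å too short, which counts as a hit. On the position of the saddle point: the blind forecast that the transition state would be late holds: the saddle point is late. On the height of the barrier: the blind forecast of 48.0 kcal/mol for the barrier in electronic energy at B3LYP-D3/TZVP in the gas phase (above the reactant as the data set optimised it on its own) came out 16.6 kcal/mol too low.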